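`C1C[N+:5]([O-:1])=[CH:8]C1.C[C:4](C(F)(F)F)=[CH2:3]`

What does replacing the trifluoromethyl group on C4 by a hydroxymethyl group do to the barrier and the transition state of this cycloaddition?

The alkene `C[C:4](C(F)(F)F)=[CH2:3]` carries a methyl group and a trifluoromethyl group on C4 and only hydrogen on C3. In `C[C:4](CO)=[CH2:3]` the hydroxymethyl group stands on C4 in that place. The partner `C1C[N+:5]([O-:1])=[CH:8]C1` has O1 on N5 and one hydrogen on C8, in a five-membered ring. The reaction as drawn is `C1C[N+:5]([O-:1])=[CH:8]C1.C[C:4](C(F)(F)F)=[CH2:3]>>C[C@:4]1(C(F)(F)F)[C@@H:8]2CCC[N:5]2[O:1][CH2:3]1`. Two bonds form, C8-C4 and O1-C3. The varied group sits directly on C4, an atom that gains a bond, and C3 lies next to it. Both members are followed on the endo path. Endo and exo go by the alkene's methyl group here, and not by the group that is varied.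

The forecaster expected the trifluoromethyl group to pull electron density out of the alkene and to lower the barrier somewhat. The forecaster reasoned that this gain would be only partly collected on a path joining C8 to C4. The hydroxymethyl group should by itself raise the barrier slightly as a weak donor. The forecaster argued that the hydroxyl hydrogen could reach O1 on its approach to C3. That contact should stabilize the transition state by more than the inductive effect of the trifluoromethyl group would be worth. The forecaster concluded that the hydroxymethyl member would have the lower barrier, and it guessed a size for the gap.

The setting, unless another is named: electronic energy, ωB97M-V/def2-TZVP//B3LYP-D3(BJ)/def2-SVP, the gas phase, with a barrier measured from the separated molecules. The blind forecast that the hydroxymethyl member would have the lower barrier does not hold: the barrier in electronic energy above the separated molecules at ωB97M-V/def2-TZVP//B3LYP-D3(BJ)/def2-SVP in the gas phase for the hydroxymethyl member, 16.3 kcal/mol, is higher than that for the trifluoromethyl member, 11.2 kcal/mol. As for the size of the gap, the blind forecast of 3.0 kcal/mol for the gap by which the hydroxymethyl member would lie below the other, both barriers taken in electronic energy above the separated molecules at ωB97M-V/def2-TZVP//B3LYP-D3(BJ)/def2-SVP in the gas phase, came out 8.1 kcal/mol too large. From one member to the other, the barrier in electronic energy above the separated molecules at ωB97M-V/def2-TZVP//B3LYP-D3(BJ)/def2-SVP in the gas phase of the hydroxymethyl member lies 5.1 kcal/mol above that of the trifluoromethyl member.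

Now the two transition states. The varied group stands on C4. The bond to ask about next is C8-C4, which joins that carbon to the ring. C8-C4 at the transition state of the trifluoromethyl member, 2.23 Å, is longer than that bond at the transition state of the hydroxymethyl member, 2.17 Å. The remaining forming bond is O1-C3, at the methylene end. O1-C3 at the transition state of the hydroxymethyl member, 2.01 Å, is longer than that bond at the transition state of the trifluoromethyl member, 1.95 Å.

Bond orders are Wiberg bond orders in the IAO basis, at B3LYP-D3(BJ)/def2-SVP. Progress along each bond comes next. The two members are about the same in the share of its change in bond order that C8-C4 has made and the share of its change in bond order that O1-C3 has made, all at the transition state. For the balance of the two forming bonds in one member, O1-C3 and C8-C4 are about equally far along at the transition state of the hydroxymethyl member. Along the whole path, the transition state is central in both members.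

The step ends in the bicyclic products `C[C@@]1(C(F)(F)F)CON2CCC[C@H]21` and `C[C@@]1(CO)CON2CCC[C@H]21`. The reaction energy in electronic energy between the separate, relaxed molecules of the two sides at ωB97M-V/def2-TZVP//B3LYP-D3(BJ)/def2-SVP in the gas phase for the hydroxymethyl member, -32.8 kcal/mol, is lower than that for the trifluoromethyl member, -31.2 kcal/mol.

Which distance at the transition state goes along with the barrier in this pair?

In this pair the lower barrier in electronic energy above the separated molecules at ωB97M-V/def2-TZVP//B3LYP-D3(BJ)/def2-SVP in the gas phase goes with the shorter O1-C3 distance at the transition state.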